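I read the groups off the drawing first: `COC(=O)[c:3]1c(=O)o[cH:4][cH:5][cH:2]1.CC(=O)N[CH:1]=[CH2:9]>>COC(=O)[C@@:3]12C(=O)O[C@@H:4]([CH:5]=[CH:2]1)[CH2:9][C@H:1]2NC(C)=O`. C3 carries the ester group. C3 is also bonded to the lactone carbonyl carbon. C4 carries the ring oxygen and is bonded to C5. C2 sits between C3 and C5. On the other molecule, C1 carries the amide nitrogen. C9 is a bare methylene end. As drawn, from left to right, this step is a Diels-Alder reaction of a 2-pyrone with an alkene.

I commit to the bonds. C3-C1 forms. C4-C9 forms. C1-C9 drops to a single bond. C2-C5 rises to a double bond. C2-C3 and C4-C5 drop to single bonds. In the drawn product the carbonyl carbon and the ring oxygen still link C3 to C4.

What would one expect from these structures? The forecaster reasoned that the ester and the lactone would leave the diene electron-poor. It thought the nitrogen on C1 would push density onto C9. It judged that C4 would accept better than C3. So C4-C9 should change before C3-C1, with positive charge gathering on C1. The forecaster thought the amide nitrogen would be too weak a donor for a real intermediate. The path should then run in one stage, with no second barrier. The pyrone ring would have to give up some stabilization, which should raise the barrier. The forecaster reasoned that the polar match and the prereactive complex would lower it again, but was mistaken about the complex, whose stabilization raises a barrier counted from it. The forecaster pictured the transition state at the midpoint of the path, with both new bonds partly formed.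

Now I fix the terms. Energies are given in electronic energy at B3LYP-D3(BJ)/def2-SVP in the gas phase, unless something else is named, and a barrier is counted from the complex of the two partners. Also, the charges are IAO charges and the bond orders are of Wiberg's kind, in the IAO basis.

Where does the transition state lie? The transition state comes at 35% of the stretch of the path in which the bonds change.

How high is that saddle point? A second level yields a barrier of 22.4 kcal/mol in electronic energy above the complex of the two partners at ωB97M-V/def2-TZVP//B3LYP-D3(BJ)/def2-SVP in the gas phase. The path's own level has a barrier of 19.3 kcal/mol in electronic energy above the complex of the two partners at B3LYP-D3(BJ)/def2-SVP in the gas phase. The blind forecast of 17.0 kcal/mol for the barrier in electronic energy above the complex of the two partners at B3LYP-D3(BJ)/def2-SVP in the gas phase lies 2.3 kcal/mol under the calculated value.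

And how far have the two forming bonds moved at the saddle point? The blind forecast that the transition state would be central does not hold: the two forming bonds have made 36% of their change in bond order at the transition state, on average: by that measure (under 40% early, over 60% late) it is early; where it lies on the way, in per cent of the stretch, is another measure.

Do C3-C1 and C4-C9 change together or one after the other? The blind forecast that C4-C9 would change before C3-C1 along the path holds: along the path C4-C9 changes before C3-C1. C4-C9 is half changed at 33% of the stretch of the path in which the bonds change, and C3-C1 is half changed at 67% of that stretch.

I keep my eye on C4-C9 and C3-C1. 49% into the stretch of the path in which the bonds change, the electronic energy at B3LYP-D3(BJ)/def2-SVP in the gas phase stands at 15.7 kcal/mol above the complex of the two partners; C3-C1 is 2.58 Å long (bond order 0.28), C4-C9 is 1.71 Å long (0.79).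

Then I check C3-C1 once more. 97% into that stretch the energy stands at -3.5 kcal/mol; C3-C1 is 1.79 Å long (bond order 0.79), C4-C9 is 1.54 Å long (0.97).

At 97% of that stretch the path is not yet at its end: the energy there lies 8.3 kcal/mol above the minimum at the product end of the path. The calculation gives a reaction energy of -11.8 kcal/mol in electronic energy between the minima at the two ends of the path at B3LYP-D3(BJ)/def2-SVP in the gas phase.

How many stages does the path have? The blind forecast that the path would run in one stage holds: the path runs in one stage. This step's reaction energy is better taken from ωB97M-V/def2-TZVP, which on the same geometries gives -20.6 kcal/mol.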